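Let us put the two structures side by side on the board, `CC(O)[N+:9](C)([O-:6])[CH3:8]` on the left and `CC(O)[N:9](C)[O:6][CH3:8]` on the right, and begin where the forecaster began. The forecaster thought of a methyl group that wanders from one atom to its direct neighbour. As drawn, C8 is one of the methyl groups on N9, N9 carries the formal positive charge, and O6, bonded to N9, carries the formal negative one. In the product both formal charges are gone and C8 is bonded to O6. The bond C8-N9 breaks and the bond C8-O6 forms, and the nitrogen-oxygen bond stays drawn as a single bond on both sides.

What did the forecaster make of that? The forecaster pictured the migrating carbon in a bridged arrangement, partly bonded to both of its neighbours. It reasoned that such a shift of a saturated carbon onto an adjacent atom would be electronically awkward, and that the cost should therefore be large. The forecaster assumed that the carbon bearing the hydroxyl group and the other methyl on nitrogen would be spectators. It thought that the hydroxyl group might stabilise the starting point through a contact with the oxide oxygen, and that this could push the barrier up. On the geometry, the forecaster argued that in so tight an arrangement both partial bonds should be stretched to a like degree, and that both should lie beyond ordinary single bonds. The forecaster concluded that the transition state would be central.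

Now we turn to the calculation, and we take the geometry before any energy. For the shape of the profile, the path runs in one stage. The saddle point on it carries a single imaginary frequency of 886i cm-1, and we can ask what moves in that mode. In it, C8-O6 makes up 59% of the stretching of the two forming and breaking bonds in the imaginary mode, and C8-N9 makes up 41% of the stretching of the two forming and breaking bonds in the imaginary mode.

Let us follow the new bond. The optimised saddle point has C8-O6 at 1.87 Å at the transition state, and for reference we write next to it C8-O6 at 1.41 Å at the product end of the path. On this distance, the blind forecast of 2.00 Å for C8-O6 at the transition state is 0.13 Å longer than the calculated value and counts as a hit.

The other side of the triangle is the bond that is given up. We start with C8-N9 at 1.48 Å at the reactant end of the path, and at the top of the path we find C8-N9 at 1.79 Å at the transition state. The forecast of 2.05 Å for C8-N9 is 0.26 Å longer than the calculated value.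

Lengths are one way of asking where the methyl group is; the electrons are another. A word on bookkeeping before we write anything down: the charges are IAO charges and the bond orders are of Wiberg's kind, in the IAO basis, at B3LYP-D3(BJ)/def2-SVP. The analysis assigns a C8-O6 bond order of 0.40 at the transition state and a C8-N9 bond order of 0.51. Let us also look at the three atoms themselves. We write down N9 with a charge of 0.24 e at the reactant end of the path and N9 with a charge of 0.03 e at the transition state. For the oxide oxygen the pair is O6 with a charge of -0.66 e at the reactant end of the path and O6 with a charge of -0.56 e at the transition state. For the migrating carbon it is C8 with a charge of -0.29 e at the reactant end of the path and C8 with a charge of -0.14 e at the transition state.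

How far along is the whole event at the saddle point? Counted bond by bond, C8-O6 has covered 38% of the way to its product bond order, while C8-N9 has covered 47% of the way to its product bond order. As a single figure, the two forming and breaking bonds have made 42% of their change in bond order on average. As to where the saddle point sits between the two ends, the blind forecast that the transition state would be central holds: the saddle point is central.

That leaves the energies, and for those we fix our convention once: barriers are counted from the minimum at the reactant end of the path; unless something else is named they are given in electronic energy, in the gas phase, at ωB97M-V/def2-TZVP//B3LYP-D3(BJ)/def2-SVP. Between the two structures on the board we get a reaction energy of -6.7 kcal/mol in electronic energy between the minima at the two ends of the path at ωB97M-V/def2-TZVP//B3LYP-D3(BJ)/def2-SVP in the gas phase. How high is the pass between them? For the migration of C8 the computed profile shows a barrier of 63.5 kcal/mol in electronic energy above the minimum at the reactant end of the path at ωB97M-V/def2-TZVP//B3LYP-D3(BJ)/def2-SVP in the gas phase. Set against that number, the blind forecast of 52.0 kcal/mol for the barrier in electronic energy above the minimum at the reactant end of the path at ωB97M-V/def2-TZVP//B3LYP-D3(BJ)/def2-SVP in the gas phase lies 11.5 kcal/mol under the calculated value.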